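What can be read off the drawing before any number is asked for? The reactant `CC1(C)O[C:1]12[O:2][C:6](N)=[CH:3]2` holds two small rings that share one atom, C1. One is a three-membered ring of C1, an oxygen and a carbon that bears two methyl groups. The other is a four-membered ring of C1, O2, C6 and C3. C6 carries an amino group and is drawn with a double bond to C3, which bears one hydrogen. The products are `CC1(C)O[C:1]1=[O:2]` and `N[C:6]#[CH:3]`. So the four-membered ring is cut across: C1-C3 breaks and C6-O2 breaks. C1-O2 rises to a double bond, C3-C6 rises to a triple bond, and the three-membered ring stays as drawn. The reacting atoms form a ring of four atoms at the transition state.

Which of the two breaking bonds would a reader of the structures bet on? The forecaster reasoned that stretching C6-O2 would put negative charge on O2 and positive character on C6. It reasoned that the amino nitrogen could steady C6 with its lone pair. The forecaster thought that C1-C3 has no such help, so it should give way only once C6-O2 has opened. From this the forecaster pictured a path in two stages, in which the separation of the fragments would come as a second stage. The forecaster judged that one bond would be advanced and the other not at the top, so the transition state should lie in the middle of the path. For the height, the forecaster argued that the small ring and the amino group should ease the cleavage, while a ring bond between carbon and oxygen would still have to be paid for.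

What has to be fixed before the path can be followed? Two conventions. For the bonds, by bond order is meant the Wiberg bond order in the IAO basis. For the heights, energies are given in electronic energy at B3LYP-D3(BJ)/def2-SVP in the gas phase, unless something else is named, and a barrier is counted from the minimum at the reactant end of the path.

Where do the two breaking bonds stand in the middle of the stretch? The calculation gives a point there: at 50% of the stretch of the path in which the bonds change the electronic energy at B3LYP-D3(BJ)/def2-SVP in the gas phase is 47.8 kcal/mol above the minimum at the reactant end of the path, with C1-C3 at 1.52 Å (bond order 0.90), C6-O2 at 2.35 Å (0.16). And where is the top? The transition state lies at 55% of the stretch of the path in which the bonds change. On its position: the blind forecast that the transition state would be central holds: judged by how far the bond changes have come, the transition state is central.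

How high is that top? The calculation gives a barrier of 49.0 kcal/mol in electronic energy above the minimum at the reactant end of the path at B3LYP-D3(BJ)/def2-SVP in the gas phase. On the same geometries it gives a barrier of 51.2 kcal/mol in electronic energy above the minimum at the reactant end of the path at ωB97M-V/def2-TZVP//B3LYP-D3(BJ)/def2-SVP in the gas phase. On the height: the blind forecast of 27.0 kcal/mol for the barrier in electronic energy above the minimum at the reactant end of the path at B3LYP-D3(BJ)/def2-SVP in the gas phase came out 22.0 kcal/mol too low.

What remains is the carbon-carbon bond beyond the top. The point to look at is this one: at 76% of the stretch of the path in which the bonds change the electronic energy at B3LYP-D3(BJ)/def2-SVP in the gas phase is 45.0 kcal/mol above the minimum at the reactant end of the path, with C1-C3 at 1.88 Å (bond order 0.42), C6-O2 at 2.73 Å (0.06). How are the two cleavages spaced? C6-O2 is half changed at 33% of the stretch of the path in which the bonds change, and C1-C3 is half changed at 72% of that stretch. On the sequence: the blind forecast that C6-O2 would change before C1-C3 along the path holds: along the path C1-C3 lags behind C6-O2. On the shape of the path: the forecast that the path would run in two stages does not hold: along the path the bonds change in one stage.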